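`C/[CH:2]=[CH:4]/[CH:9]=[CH2:5].CO/[CH:6]=[CH:7]/[N+](=O)[O-]`

Student: How close can somebody come to the transition state of this ring closure from the drawn structures alone?

Tutor: The forecaster thought of a push-pull alkene on seeing the two-carbon partner. The forecaster reasoned that the nitro group on C7 would pull and that the methoxy group on C6 would push. It reasoned that C6 should therefore be the carbon that the end of the four-carbon chain attacks. The forecaster argued that the methyl group on C2 should feed electron density to the other terminus, C5. The strongest contact was therefore expected between C5 and C6, and the bond from the methyl-bearing carbon to the nitro-bearing carbon was expected to be much the longer one at the saddle point. For the barrier, the forecaster assumed a small electronic cost, and it expected the loss of translational and rotational entropy on joining two molecules to supply much of the free energy. The forecaster judged that the average extent of bonding would be small with only one bond substantially made, and it expected a saddle point on the early side.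

Now to the molecules and what the calculation says about them. To fix the names, partner A is `[CH2:5]=[CH:9]/[CH:4]=[CH:2]/C`, which bears C2, C4, C5 and C9, and partner B is `CO/[CH:6]=[CH:7]/[N+](=O)[O-]`, which bears C6 and C7. As drawn, C5-C6 forms and C2-C7 forms, and these two new bonds close a six-membered ring in the product `CO[C@@H:6]1[CH2:5][CH:9]=[CH:4][C@@H:2](C)[C@H:7]1[N+](=O)[O-]`. In the same step C5-C9 drops to a single bond, C4-C2 drops to a single bond, C6-C7 drops to a single bond, and C9-C4 rises to a double bond.

Take the geometry of the endo saddle point, bond by bond. The optimised structure has C5-C6 at 1.96 Å at the transition state. The forecast of 2.05 Å for C5-C6 came out 0.09 Å too long, which counts as a hit. The other new bond appears with C2-C7 at 2.54 Å. On this distance, the forecast of 2.62 Å for C2-C7 came out 0.08 Å too long, which counts as a hit.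

Lengths tell only part of how far a bond has come, and bond orders tell the rest. A word on definitions: by bond order is meant the Wiberg bond order in the IAO basis, by charge the IAO charge, at B3LYP-D3(BJ)/def2-SVP. Measured that way, C5-C6 has covered 53% of the way to its product bond order at the transition state, and C2-C7 has covered 23% of the way to its product bond order. The motion along the imaginary mode can be divided between the same two bonds: of the stretching of the two forming bonds in the imaginary mode, C5-C6 makes up 88%. Averaging gives the position of the saddle point on the path: on average the two forming bonds stand at 38% of their change in bond order at the transition state. The blind forecast that the transition state would be early holds: the saddle point is early.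

That leaves the height of the climb. Here a convention is needed: the level is ωB97M-V/def2-TZVP//B3LYP-D3(BJ)/def2-SVP in the gas phase and the energies are given in free energy (low modes after Grimme, 1 atm), unless something else is named; a barrier is counted from the separated molecules. The functional matters for this number: keeping the structures of the saddle point and of the minima on both sides as B3LYP-D3(BJ)/def2-SVP gave them, the barrier in free energy (low modes after Grimme, 1 atm) above the separated molecules in the gas phase is 29.9 kcal/mol at B3LYP-D3(BJ)/def2-SVP, 29.6 kcal/mol at B3LYP-D3(BJ)/6-31G(d), 31.6 kcal/mol at M06-2X/6-31G(d), 38.2 kcal/mol at ωB97X-D/def2-TZVP and 37.1 kcal/mol at ωB97M-V/def2-TZVP. As for the barrier, the blind forecast of 27.5 kcal/mol for the barrier in free energy (low modes after Grimme, 1 atm) above the separated molecules at ωB97M-V/def2-TZVP//B3LYP-D3(BJ)/def2-SVP in the gas phase came out 9.6 kcal/mol too low.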